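How do I read this reaction from its structures, and what can they tell me about a further reaction of its class?

Start with the groups that sit on the reacting atoms in the reaction as drawn: `C[N-:8][N+:2]#[C:6]C(F)(F)F.CC(=O)O[CH:5]=[CH2:7]>>CC(=O)O[C@@H:5]1[C:6](C(F)(F)F)=[N:2][N:8](C)[CH2:7]1`.

As drawn, from left to right, this step is a 1,3-dipolar cycloaddition of a nitrile imine to an alkene.

Take the left-hand molecule, `C[N-:8][N+:2]#[C:6]C(F)(F)F`, along its chain. N8 carries a methyl group and the formal negative charge. Its neighbour N2 carries the formal positive charge and has no substituent of its own; it is joined to N8 by a single bond and to C6 by a triple bond. C6 carries the trifluoromethyl group, and beyond that group its one neighbour is N2. The two ends of this chain, N8 and C6, are the atoms that take up new partners, with a methyl group on one end and a trifluoromethyl group on the other.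

The alkene, `[CH2:7]=[CH:5]OC(C)=O`, has two reacting atoms, C5 and C7, joined by a double bond. C5 carries one hydrogen and the oxygen of an acetoxy group. C7 is a methylene end with two hydrogens and no other substituent.

Now pair the ends as the drawing pairs them. The carbon with the trifluoromethyl group meets the carbon with the acetoxy group, and the nitrogen with the methyl group meets the methylene end. Two bonds form: C6-C5 and N8-C7. C6-N2 drops to a double bond, and C5-C7 drops to a single bond. N8-N2 is drawn single on both sides.

What is new in the product is a five-membered ring of C5, C6, N2, N8 and C7, neutral as drawn, with C5 a stereocentre bearing the acetoxy group and C6 bearing the trifluoromethyl group.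

In this class two molecules meet at the saddle point; level, geometries and harmonic frequencies: B3LYP-D3(BJ)/def2-SVP; ideal gases, 298.15 K, 1 atm each; barriers count from the separated molecules.

Added here are the changes in zero-point energy and thermal enthalpy and the entropy term, which is minus the temperature times the change in entropy.

The barrier goes from 2.8 kcal/mol in electronic energy to 17.4 kcal/mol in free energy: by +14.6 kcal/mol.

Two molecules become one unit at the saddle point, so free motion turns into vibration: the entropy term alone comes to +14.1 kcal/mol.

176 reactions counted for the class: a median correction of +13.2 kcal/mol, four in five between +12.5 kcal/mol and +14.3 kcal/mol; here it lies over that range.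

Adding 13.2 kcal/mol to the electronic barrier of each of these reactions gave the one in free energy to within 1.1 kcal/mol in at least four cases in five: the margin to keep.

2.8 kcal/mol plus 13.2 kcal/mol makes 16.0 kcal/mol; computed: 17.4 kcal/mol; the gap, 1.4 kcal/mol, lies outside the margin.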